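`COC(=O)Oc1cn[c:2]([N:7]=[N+:8]=[N-:3])[n:5]c1`

C2 of the six-membered ring carries the azide chain N7, N8, N3, and the ring nitrogen N5 is bonded directly to C2. The carbonate group sits on the ring carbon across from C2. The step as drawn is `COC(=O)Oc1cn[c:2]([N:7]=[N+:8]=[N-:3])[n:5]c1>>COC(=O)Oc1cn[c:2]2[n:7][n:8][n:3][n:5]2c1`.

The step drawn here, read from left to right, is an azide-tetrazole ring closure.

Which bonds must change? N5-N3 forms as a new bond, and none is drawn as breaking. The product has a five-membered ring fused to the six-membered ring.

How hard should the closure be? The forecaster reasoned that the azide would have to rotate until N3 approaches N5, and that the linear chain would have to bend. It judged that neither the ring nor the carbonate group should have a strong effect at N5.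

Which way should the energy of the whole step go? The forecaster thought the fused ring would bring a gain over the open azide. It argued that the ring nitrogen would be a reluctant donor, and that the gas phase would give the polar bicyclic form no help. It concluded that the closed form should lie below the azide.

What does the climb come to? Barriers are counted from the reactant at its lowest located minimum; unless something else is named they are given in electronic energy, in the gas phase, at ωB97M-V/def2-TZVP//B3LYP-D3(BJ)/def2-SVP. The calculation finds a barrier in electronic energy above the reactant at its lowest located minimum at ωB97M-V/def2-TZVP//B3LYP-D3(BJ)/def2-SVP in the gas phase that comes to 24.9 kcal/mol. The blind forecast of 22.0 kcal/mol for the barrier in electronic energy above the reactant at its lowest located minimum at ωB97M-V/def2-TZVP//B3LYP-D3(BJ)/def2-SVP in the gas phase came out 2.9 kcal/mol too low.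

Does that figure depend on the functional and basis set? The barrier in electronic energy above the reactant at its lowest located minimum in the gas phase, always with the saddle point and the minima on both sides as optimised at B3LYP-D3(BJ)/def2-SVP, comes to 25.1 kcal/mol at B3LYP-D3(BJ)/def2-SVP, 22.4 kcal/mol at B3LYP-D3(BJ)/6-31G(d), 28.4 kcal/mol at M06-2X/def2-TZVP, 24.7 kcal/mol at PBE0-D3(BJ)/def2-TZVP and 24.9 kcal/mol at ωB97M-V/def2-TZVP.

What does each of these changes do, measured from the energies of the optimisation itself? For the first pairing, in electronic energy in the gas phase, the change from B3LYP-D3(BJ)/def2-SVP to B3LYP-D3(BJ)/6-31G(d)//B3LYP-D3(BJ)/def2-SVP lowers the barrier, counted from the reactant at its lowest located minimum, by 2.6 kcal/mol. Next, in electronic energy in the gas phase, the change from B3LYP-D3(BJ)/def2-SVP to M06-2X/def2-TZVP//B3LYP-D3(BJ)/def2-SVP raises the barrier, counted from the reactant at its lowest located minimum, by 3.3 kcal/mol. For the remaining hybrid, in electronic energy in the gas phase, the change from B3LYP-D3(BJ)/def2-SVP to PBE0-D3(BJ)/def2-TZVP//B3LYP-D3(BJ)/def2-SVP moves the barrier, counted from the reactant at its lowest located minimum, by 0.4 kcal/mol, which counts as about the same.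

What does a surrounding continuum do to the same saddle point? Going from the gas phase to a conductor-like polarizable continuum model of acetonitrile at B3LYP-D3(BJ)/def2-SVP, in electronic energy, lowers the barrier, counted from the reactant at its lowest located minimum, by 1.2 kcal/mol. With the other model of that solvent, going from the gas phase to the SMD (solvation model based on density) continuum model of acetonitrile at B3LYP-D3(BJ)/def2-SVP, in electronic energy, lowers the barrier, counted from the reactant at its lowest located minimum, by 2.0 kcal/mol. A second solvent comes next. Going from the gas phase to a conductor-like polarizable continuum model of toluene at B3LYP-D3(BJ)/def2-SVP, in electronic energy, moves the barrier, counted from the reactant at its lowest located minimum, by 0.6 kcal/mol, which counts as about the same. In its other model, going from the gas phase to the SMD (solvation model based on density) continuum model of toluene at B3LYP-D3(BJ)/def2-SVP, in electronic energy, lowers the barrier, counted from the reactant at its lowest located minimum, by 1.2 kcal/mol.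

Where does the step lead? The closure ends at a 1.4 kcal/mol reaction energy in electronic energy between the minima at the two ends of the path at ωB97M-V/def2-TZVP//B3LYP-D3(BJ)/def2-SVP in the gas phase. Next comes a 6.1 kcal/mol reaction energy in electronic energy between the minima at the two ends of the path at B3LYP-D3(BJ)/def2-SVP in the gas phase. Beside it stands a 1.4 kcal/mol reaction energy in electronic energy between the separate, relaxed molecules of the two sides at ωB97M-V/def2-TZVP//B3LYP-D3(BJ)/def2-SVP in the gas phase. The blind forecast of -4.0 kcal/mol for the reaction energy in electronic energy between the separate, relaxed molecules of the two sides at ωB97M-V/def2-TZVP//B3LYP-D3(BJ)/def2-SVP in the gas phase came out 5.4 kcal/mol too low.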